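What happens to the atoms of this small ring when it comes apart, and how far does its barrier depend on the kind of calculation?

Start with the groups on the drawing, in `C[C:9]1(C)[C:2](=O)[NH:7][CH:4]1O>>C[C:9](C)=[CH:4]O.O=[C:2]=[NH:7]`: two methyl groups sit on C9, a carbonyl oxygen sits on C2, a hydrogen sits on N7, and a hydroxy group and a hydrogen sit on C4.

Its class: steps of two public data sets, computed anew, in which bonds between the same elements form, break and change their order in the same pattern.

The reactant is a four-membered lactam. Walk round its ring and you meet C9, C2, N7 and C4, and then C9 again. The amide link between C2 and N7 is therefore itself a ring bond. C9 carries no hydrogen: its four bonds go to the two methyl groups, to the carbonyl carbon C2 and to C4. C4 is the ring carbon that is joined to both N7 and the hydroxy oxygen, and its other neighbour is C9.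

Now compare the two sides of the arrow. Two bonds of the ring are lost: C9-C2 breaks and C4-N7 breaks. These two bonds share no atom, and no bond forms between atoms that were apart in the reactant. The other two ring bonds remain and change their order. C9-C4 rises to a double bond, which gives an enol with the two methyl groups on C9 and the hydroxy group on C4. N7-C2 rises to a double bond, which gives isocyanic acid, where C2 stands between its oxygen and N7. No hydrogen changes its place in this step. One molecule has become two. C9, C2, N7 and C4 are the reacting atoms, and at the saddle point they form a ring of four atoms.

Barriers from the minimum at the reactant end of the path, in electronic energy, in the gas phase, on geometries optimised at B3LYP-D3(BJ)/def2-SVP.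

At B3LYP/def2-SVP this step's barrier is 42.0 kcal/mol, at B3LYP-D3(BJ)/def2-SVP 41.2 kcal/mol: a move by -0.8 kcal/mol.

For that change the class's median is -0.5 kcal/mol over 85 steps computed alike; eight of ten lie between -0.8 kcal/mol and +0.1 kcal/mol; this step lies at the lower edge of that span.

A small median move, -0.5 kcal/mol: what counts on a next step of this class computed alike is the allowance, 0.6 kcal/mol around the barrier at B3LYP/def2-SVP with the median added: it held in eight of ten or more of these steps.

For this step too the sum came within the allowance: 41.5 kcal/mol, 0.3 kcal/mol from its barrier at B3LYP-D3(BJ)/def2-SVP; without the median added the miss is 0.8 kcal/mol; this step is itself among the 85 steps counted.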